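`c1ccc([C:5](CCn2nnnc2-c2cccnc2)=[O:4])cc1.[RuH:1]<-1<-2<-3<-4<-5<-6(<-[c]7(C(C)C)[cH]6[cH]5[c]4([cH]2[cH]37)C)[O]CC[NH:3]1C`

The organic partner is a phenyl ketone, with carbonyl carbon C5 and carbonyl oxygen O4; an ethylene chain on C5 ends at a ring nitrogen of a tetrazole, and that tetrazole carries a pyridine ring on its carbon. The ketone is bonded to no metal atom, and the ruthenium complex is drawn as a separate molecule. The step reads `c1ccc([C:5](CCn2nnnc2-c2cccnc2)=[O:4])cc1.[RuH:1]<-1<-2<-3<-4<-5<-6(<-[c]7(C(C)C)[cH]6[cH]5[c]4([cH]2[cH]37)C)[O]CC[NH:3]1C>>c1ccc([C@@H:5](CCn2nnnc2-c2cccnc2)[OH:4])cc1.[Ru:1]<-1<-2<-3<-4<-56(<-[cH]7[c]1([cH]5[cH]2[c]4([cH]73)C(C)C)C)[O]CC[N:3]6C`.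

What happens here is the reduction of a carbonyl group by a ruthenium hydride and the amine bound beside it. At the start Ru1 bears cymene and an amino alkoxide. The alkoxide oxygen and the amine nitrogen N3 close a five-membered chelate ring on the metal; N3 bears a methyl group and the proton H3, and Ru1 also holds the hydride H1. The neural network potential OrbMol v2 provided coordinates and energies. By the drawing, C5-H1 and O4-H3 form, and Ru1-H1 and N3-H3 break. This is one step of the cycle, from a complex treated as formed. The drawn end holds the alcohol, with a stereocentre at C5, and Ru1 keeps its cymene and its chelate, now with N3 as an amido nitrogen.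

The drawing leaves several matters open. How far has the hydride travelled from Ru1 to C5 at the transition state, and has the proton kept pace? Does each hydrogen travel in a line between its partners? Do hydride and proton cross in a single passage, or does an ion pair stand between them? What does the passage cost, and where does the end lie against the start?

At the start and at the end the two molecules make up a single complex. No bond lengths are given for the start and the end, as too few were checked. The account of shape rests on the saddle point, taking the hydride and then the proton. C5-H1 is 1.17 Å at the transition state, and Ru1-H1 reads 2.04 Å at the saddle. At the saddle point O4-H3 measures 1.36 Å, and N3-H3 stands at 1.16 Å at the saddle. At the transition state the hydride lies nearer to carbon than to the metal but still bridges both, and the proton is on the move. The angle Ru1-H1-C5 measures 154° at the saddle point, and at the transition state the angle N3-H3-O4 comes to 172°. The carbonyl group and the chelate complete the picture. O4-C5 is 1.34 Å in the transition structure, and Ru1-N3 comes to 2.11 Å at the saddle. The path runs through to the alcohol, and it is less sure that no ion pair, with the hydride alone moved, lies on the way behind a saddle point of its own.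

OrbMol v2 aims to copy ωB97M-V/def2-TZVPD; a small network trained at that level on similar steps corrected its electronic energies. Electronic energies hold no zero-point energy, while a hydrogen moves in this step. The measure is gas-phase electronic energy, from the first minimum. The path crosses a saddle point 10.5 kcal/mol above the start. A single arrangement and conformer of the partners was followed, and a lower one is not ruled out. Counted from the start, the final form is 3.6 kcal/mol higher. The step carries a return barrier of 6.9 kcal/mol.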